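The bonds come straight off the drawing: `COc1c(C=O)c(C(=O)c2c(O)ccc3c2OC(C)(C)C=C3)c(OC[CH:8]=[CH2:4])[c:1]c1C>>COc1c(C=O)c(C(=O)c2c(O)ccc3c2OC(C)(C)C=C3)c2[c:1](c1C)[C@@H:8]([CH2:4])CO2`. I need C8-C1 made. C4-C8 becomes a single bond. No bond breaks. The change drawn is a closure of a five-membered ring by an aryl radical at an allyl group.

Now the neighbours. C1 carries the radical and bears no hydrogen. On one side of C1 stands the ring carbon with the oxygen of the allyl group. On the other side stands the ring carbon with the methyl group. C8 is the inner alkene carbon, tied through a methylene group to that oxygen. C4 is the terminal methylene carbon. In the product, C8 is bonded to C1 and C4 carries the radical. I commit to that reading.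

That leaves me four questions. How far apart are C8 and C1 in the transition state? How much has C4-C8 stretched there? How high does the barrier lie? Where does the step finish?

I begin with the alkene, which shows C4-C8 of length 1.32 Å at the path's start. Now the two bonds at the top of the climb. The computation gives a C8-C1 distance of 2.31 Å at the saddle, beside C4-C8 of length 1.34 Å in the transition state.

Next I need energies. For these, the measure is gas-phase electronic energy, from the minimum at the start of the path. The neural network potential OrbMol v2 supplied the energies and structures. I read off a barrier that comes to 2.8 kcal/mol. The barrier rests on a single initial conformer.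

Last, the finish. The new ring and its side arm show C8-C1 measuring 1.52 Å in the path's last minimum and C4-C8 at 1.48 Å at the end of the path. The step closes with a -32.6 kcal/mol reaction energy between the two end minima. The potential imitates ωB97M-V in def2-TZVPD.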